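`COC[N:2]=[N+:1]=[N-:5].C[C:8]#[C:4]Br`

Two bonds have to be made: N2-C8 forms and N5-C4 forms. No bond of the drawn structures breaks outright. The partners are the azide `COC[N:2]=[N+:1]=[N-:5]`, whose three nitrogen atoms N2, N1 and N5 stand in a row with a methoxymethyl group on N2, and the alkyne `C[C:8]#[C:4]Br`, whose carbon C8 carries a methyl group and whose carbon C4 carries bromine. With labels the step is written `COC[N:2]=[N+:1]=[N-:5].C[C:8]#[C:4]Br>>COC[n:2]1[n:1][n:5][c:4](Br)[c:8]1C`. The two ends of the azide meet the two alkyne carbons, so a ring closes, and the reacting atoms N2, N1, N5, C4 and C8 form a ring of five atoms at the transition state. In the product `COCn1nnc(Br)c1C` the methyl-bearing carbon is joined to the substituted nitrogen, and the bromine-bearing carbon to the nitrogen that was terminal in the azide.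

How high is the saddle point of this step? The question has several answers, and each depends on what is fixed beforehand. From which starting point is the climb counted, and at which level of theory is the energy evaluated? A convention is needed at the outset: what follows is electronic energy at ωB97M-V/def2-TZVP on geometries from B3LYP-D3(BJ)/def2-SVP in the gas phase wherever nothing else is named, with each barrier counted from the separated molecules. Under this convention the cycloaddition has a barrier in electronic energy above the separated molecules at ωB97M-V/def2-TZVP//B3LYP-D3(BJ)/def2-SVP in the gas phase that comes to 21.5 kcal/mol.

The starting point of the count comes next. What does the climb come to when azide and alkyne have already gathered side by side? The same saddle point then has a barrier in electronic energy above the complex of the two partners at ωB97M-V/def2-TZVP//B3LYP-D3(BJ)/def2-SVP in the gas phase that comes to 24.9 kcal/mol. How far apart do the two zeros lie? In the calculation, counted from the complex of the two partners the barrier in electronic energy at B3LYP-D3(BJ)/def2-SVP in the gas phase is 5.6 kcal/mol higher than counted from the separated molecules. The depth of the complex is no sharp number here: in a double-zeta basis close partners borrow each other's basis functions, and that lowers both the complex and the transition state by a few kcal/mol against the separated molecules.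

The level of theory is the remaining variable. What does each level give for the same saddle point? The comparison is made at fixed geometries: keeping the structures of the saddle point and of the minima on both sides as B3LYP-D3(BJ)/def2-SVP gave them, the barrier in electronic energy above the separated molecules in the gas phase is 15.8 kcal/mol at B3LYP-D3(BJ)/def2-SVP, 14.4 kcal/mol at B3LYP-D3(BJ)/6-31G(d), 19.4 kcal/mol at M06-2X/6-31G(d), 19.7 kcal/mol at PBE0-D3(BJ)/def2-TZVP and 21.5 kcal/mol at ωB97M-V/def2-TZVP. How large is the shift that each change of level brings? With the other double-zeta basis, in electronic energy in the gas phase, the change from B3LYP-D3(BJ)/def2-SVP to B3LYP-D3(BJ)/6-31G(d)//B3LYP-D3(BJ)/def2-SVP lowers the barrier, counted from the separated molecules, by 1.4 kcal/mol. For a different functional, in electronic energy in the gas phase, the change from B3LYP-D3(BJ)/def2-SVP to M06-2X/6-31G(d)//B3LYP-D3(BJ)/def2-SVP raises the barrier, counted from the separated molecules, by 3.6 kcal/mol. For the third alternative, in electronic energy in the gas phase, the change from B3LYP-D3(BJ)/def2-SVP to PBE0-D3(BJ)/def2-TZVP//B3LYP-D3(BJ)/def2-SVP raises the barrier, counted from the separated molecules, by 3.9 kcal/mol.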